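`[H]/N=[C:6](/[N:4]=[C:5](/C)[NH2:1])[CH:7](C)C`

The forecaster thought of the hydrogen on N1 when it saw the structures of this step. The step as drawn is `[H]/N=[C:6](/[N:4]=[C:5](/C)[NH2:1])[CH:7](C)C>>C[CH2:7]C.[H]/[N:1]=[C:5](\C)[N:4]=[C:6]=N`.

Which bonds have to change? C7-H1 forms, N1-H1 breaks and C7-C6 breaks. C5-N1 rises to a double bond, C5-N4 drops to a single bond and C6-N4 rises to a double bond. The forecaster pictured a retro-ene fragmentation with H1 passing around a ring of six atoms onto C7. That settles the bonds, and the next question is the height of the barrier.

What should the step cost? The forecaster reasoned that cleaving a carbon-carbon single bond to a saturated carbon would be expensive. It argued that delivering hydrogen onto a saturated carbon would be expensive too. The hydrogen in transit should find no oxygen or nitrogen acceptor to stabilise it. The departing alkyl fragment should gain no conjugation. The forecaster thought that the cumulated unit at C6 would supply some driving force. The forecaster weighed both sides and guessed a single figure for the barrier.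

Where should the hydrogen sit at the saddle point? The forecaster expected it close to midway between N1 and C7. It reasoned that H1 should stay biased toward the nitrogen, since nitrogen-hydrogen bonds are short and the carbon would stay distant until C7-C6 had stretched. The forecaster concluded from a roughly midway hydrogen and a partly cleaved C7-C6 that the transition state would be central.

How high does the path go? The level is B3LYP-D3(BJ)/def2-SVP in the gas phase and the energies are given in electronic energy, unless something else is named; a barrier is counted from the minimum at the reactant end of the path. The overall balance of the step is a 27.5 kcal/mol reaction energy in electronic energy between the minima at the two ends of the path at B3LYP-D3(BJ)/def2-SVP in the gas phase. For the climb, the calculation gives a 73.2 kcal/mol barrier in electronic energy above the minimum at the reactant end of the path at B3LYP-D3(BJ)/def2-SVP in the gas phase. The blind forecast of 46.0 kcal/mol for the barrier in electronic energy above the minimum at the reactant end of the path at B3LYP-D3(BJ)/def2-SVP in the gas phase came out 27.2 kcal/mol too low.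

Where does H1 stand at the top? On the nitrogen side, the path starts with N1-H1 at 1.03 Å at the reactant end of the path. The optimised saddle point has N1-H1 at 1.23 Å at the transition state. The forecast of 1.30 Å for N1-H1 came out 0.07 Å too long, which counts as a hit.

And on the carbon side? The path ends with C7-H1 at 1.10 Å at the product end of the path. The saddle point has C7-H1 at 1.50 Å at the transition state. The forecast of 1.40 Å for C7-H1 came out 0.10 Å too short, which counts as a hit.

What happens to the carbon-carbon bond? The computed path begins with C7-C6 at 1.53 Å at the reactant end of the path and reaches C7-C6 at 2.43 Å at the transition state.

How is the charge on the carbon that receives the hydrogen affected? The charges are IAO charges and the bond orders are of Wiberg's kind, in the IAO basis. The calculation places -0.11 e on C7 at the reactant end of the path and -0.30 e on C7 at the transition state.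

How far have the bonds come at the top? The saddle point carries a C7-H1 bond order of 0.35, an N1-H1 bond order of 0.51 and a C7-C6 bond order of 0.27. Within the ring, the remaining bonds carry a C5-N1 bond order of 1.51, a C5-N4 bond order of 1.31 and a C6-N4 bond order of 1.51. C7-H1 has covered 37% of the way to its product bond order. N1-H1 has covered 35% of the way to its product bond order. C7-C6 has covered 72% of the way to its product bond order. At the transition state, C7-H1 is less advanced than C7-C6. The three forming and breaking bonds have made 48% of their change in bond order on average at the transition state. On the look of the saddle point, the blind forecast that the transition state would be central holds: the saddle point is central. B3LYP-D3(BJ)/def2-SVP puts this step's barrier too low: on the same geometries ωB97M-V/def2-TZVP gives 80.4 kcal/mol.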